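For the step `c1cc([C:8]#[N+:1][S-:6])ccc1C1CC1.C[CH:7]=[CH2:5]>>C[C@H:7]1[S:6][N:1]=[C:8](c2ccc(C3CC3)cc2)[CH2:5]1`, which bonds change between the labelled atoms, and what barrier belongs to it?

As drawn, the reacting carbon C8 of `[S-:6][N+:1]#[C:8]c1ccc(C2CC2)cc1` carries an aryl group, a benzene ring with a cyclopropyl group para to C8, and its neighbour N1 carries the terminal sulfur S6. In `[CH2:5]=[CH:7]C`, a methyl group and one hydrogen sit on C7, while C5 is a methylene end with two hydrogens.

The step drawn here, read from left to right, is a 1,3-dipolar cycloaddition of a nitrile sulfide to an alkene.

The nitrile sulfide is a chain of three atoms: C8 is triply bonded to N1, N1 is singly bonded to S6, and the drawing places a formal positive charge on N1 and a formal negative charge on S6. The aryl group stands outside this chain, and the three-membered ring of its cyclopropyl group changes none of its bonds in the step. The alkene is propene, whose double bond joins C5 and C7.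

The step joins the two ends of the chain to the two ends of that double bond. The aryl-bearing C8 is paired with the methylene end C5, and the sulfur S6 is paired with the methyl-bearing C7. C8-C5 forms as a new carbon-carbon bond, and S6-C7 forms as a new carbon-sulfur bond. C8-N1 drops to a double bond, and C5-C7 drops to a single bond. The sulfur-nitrogen bond is drawn single on both sides of the arrow.

The product `C[C@@H:7]1[CH2:5][C:8](c2ccc(C3CC3)cc2)=[N:1][S:6]1` is a neutral five-membered ring of S6, N1, C8, C5 and C7, with no formal charges. In it C8 bears the aryl group, C5 is a ring methylene, and C7 bears the methyl group and one hydrogen as a stereocentre, drawn with one configuration.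

Counted from the separated molecules; in this class two molecules meet at the saddle point; all at B3LYP-D3(BJ)/def2-SVP, geometries and harmonic frequencies too, as ideal gases at 298.15 K and 1 atm each. The Gibbs free energy of activation is the electronic barrier plus the changes in zero-point energy and thermal enthalpy, plus the entropy term, which is minus the temperature times the change in entropy. A correction of +13.1 kcal/mol leads from 5.3 kcal/mol in electronic energy to 18.4 kcal/mol in free energy. The entropy term alone comes to +12.6 kcal/mol: at the saddle point two molecules move as one unit, and free motion has turned into vibration. Four in five of 491 counted reactions of the class show a correction from +12.2 kcal/mol to +14.8 kcal/mol, median +13.3 kcal/mol; here it lies inside that range. For a further reaction of the class: its electronic barrier plus 13.3 kcal/mol, margin 1.5 kcal/mol: enough in at least four of five counted reactions. Here: 5.3 kcal/mol plus 13.3 kcal/mol makes 18.6 kcal/mol, against 18.4 kcal/mol computed: 0.2 kcal/mol apart, inside the margin.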